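What can be read off the structures alone? The reactant `C[C@@H]1[C@H](O)[CH2:6][C@@H:4]1[OH:9]` is a ring of four carbons. C4 bears the hydroxyl group made of O9 and H9, and its ring neighbour C6 is a methylene group. The two remaining ring carbons carry a methyl group and a second hydroxyl group. The product `C[C@H]([C@H](O)[CH3:6])[CH:4]=[O:9]` is an open chain. Three bonds are redrawn: C4-C6 breaks, O9-H9 breaks, and C6-H9 forms. The carbon-oxygen bond C4-O9 rises to a double bond, which makes C4 an aldehyde carbon. O9, C4, C6 and H9 are the reacting atoms, and they form a ring of four atoms at the transition state.

What would one expect without any number? The forecaster reasoned that a hydrogen passing within so tight a ring should be costly. It reasoned that opening the small ring and building a carbonyl group should take some of that cost away. The forecaster expected the ring bond between the carbons to stretch cheaply and to change before the new bond to hydrogen. It reasoned that growing carbonyl character would make the oxygen ready to give up its hydrogen. The forecaster pictured a single barrier whose path would run in two stages, with the carbon-carbon rupture on the way up and the hydrogen delivery expected on the way down. The transition state should be central in overall progress, in the forecaster's view.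

Each of these claims needs a number, and a number needs its terms. For the energies: unless something else is named, an energy here is an electronic energy at B3LYP-D3(BJ)/def2-SVP in the gas phase, and a barrier is counted from the minimum at the reactant end of the path. For the bonds: by bond order is meant the Wiberg bond order in the IAO basis, by charge the IAO charge.

Where do the four atoms stand at the start of the stretch in which the bonds change, and what has the molecule paid by then? The calculation gives that at 1% of the stretch of the path in which the bonds change the electronic energy at B3LYP-D3(BJ)/def2-SVP in the gas phase is 32.6 kcal/mol above the minimum at the reactant end of the path, with C6-H9 at 2.04 Å (bond order 0.01), O9-H9 at 0.97 Å (0.80), C4-C6 at 1.85 Å (0.91).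

The next thing to know is where the top lies. The hydrogen and the ring bond are what to look at there. According to the calculation, at 36% of that stretch the energy is 75.0 kcal/mol, with C6-H9 at 1.48 Å (bond order 0.24), O9-H9 at 1.32 Å (0.26), C4-C6 at 1.92 Å (0.47).

Which of the three bonds has come how far at that point? The calculation says that at the transition state, O9-H9 is further along than C6-H9, and that C4-C6 is further along than C6-H9 at the transition state.

Does that fix a sequence along the whole path? On the sequence: the blind forecast that C4-C6 would change before C6-H9 along the path has the numbers leaning in its favour: they put C4-C6 ahead, though not by enough on every measure for a firm call.

Does the path fall into separate parts? On the shape of the path: the forecast that the path would run in two stages does not hold: the path runs in one stage.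

How is the position of the top to be judged? On the position: the forecast that the transition state would be central holds: judged by how far the bond changes have come, the transition state is central.

Last comes the height. The calculation gives a 75.0 kcal/mol barrier in electronic energy above the minimum at the reactant end of the path at B3LYP-D3(BJ)/def2-SVP in the gas phase. Does a second level on the same geometry say something else? It gives a 76.6 kcal/mol barrier in electronic energy above the minimum at the reactant end of the path at ωB97M-V/def2-TZVP//B3LYP-D3(BJ)/def2-SVP in the gas phase. On the height: the blind forecast of 58.0 kcal/mol for the barrier in electronic energy above the minimum at the reactant end of the path at B3LYP-D3(BJ)/def2-SVP in the gas phase came out 17.0 kcal/mol too low.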